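Which bonds have to be made and which broken in `C[C:7]1=[C:1](C2OCCO2)[C:4](=[O:6])[C:10](=[O:3])[O:9]1>>C[C:7]([C:1](C1OCCO1)=[C:4]=[O:6])=[O:9].[C-:10]#[O+:3]`? O9-C10 breaks and C10-C4 breaks, and that is the whole list of bonds lost outright. What about new bonds? No bond forms here between atoms that were apart in the reactant, and every other change is a change of order between atoms already joined.

Where do those two bonds stand? Look at the reactant, `C[C:7]1=[C:1](C2OCCO2)[C:4](=[O:6])[C:10](=[O:3])[O:9]1`. You walk round its five-membered ring as C7, C1, C4, C10, O9 and back to C7. C7 carries the methyl group and has a double bond to C1. C1 carries the dioxolane ring. C4 and C10 are neighbouring carbonyl carbons, with O6 on C4 and O3 on C10. O9 is the ring oxygen, bonded to C7 and to C10.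

So what happens when you remove both ring bonds of C10? That carbon comes out of the ring with O3 still attached, and this two-atom piece is carbon monoxide, `[C-:10]#[O+:3]`. C10-O3 rises to a triple bond. What about the atoms left behind? The five-membered ring is gone, and you now have an open chain. O9 stays on C7, and O9-C7 rises to a double bond, which gives you a ketone carbonyl next to the methyl group. C1-C7 drops to a single bond. C4-C1 rises to a double bond, and C4 now stands between C1 and O6 as the central carbon of a ketene, `C[C:7](=[O:9])[C:1](=[C:4]=[O:6])C1OCCO1`. The dioxolane ring comes through untouched on C1. One molecule goes in, and two come out.

How high is the pass for all of this?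

Each number in a solvent rests on single points at the gas-phase geometries, in electronic energy at B3LYP-D3(BJ)/def2-SVP, and is set against the gas phase; the barrier is counted from the minimum at the reactant end of the path; up to 0.5 kcal/mol counts as about the same. For this step the calculation gives a barrier of 29.6 kcal/mol in the gas phase. In acetonitrile the conductor-like model raises the barrier by 3.2 kcal/mol and SMD raises it by 4.4 kcal/mol. In toluene the conductor-like model raises the barrier by 1.7 kcal/mol and SMD raises it by 2.7 kcal/mol. Of the two solvents in the conductor-like model, acetonitrile gives the higher barrier, by 1.5 kcal/mol. Charges are IAO charges. The labelled atoms are the ring atoms C7, C1, C4, C10 and O9 and the carbonyl oxygens O6 and O3, and at them O9-C10 and C10-C4 break, O9-C7 and C4-C1 rise to double bonds, C10-O3 rises to a triple bond and C1-C7 drops to a single bond. Signs aside, the labelled atoms bear about as much charge at the transition state as at the reactant end of the path. Of every 100 steps computed alike whose labelled atoms bear about as much charge, signs aside, at the transition state, acetonitrile in the conductor-like model lowers the barrier in 47, leaves it about the same in 35 and raises it in 18: this step is one of the 18 with the higher barrier; in SMD acetonitrile raises this step's barrier.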